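`Clc1ccccc1[N:1]=[N+:5]=[N-:4].C[C:2]([N+](=O)[O-])=[CH2:3]`

The ring to keep in view has five atoms, N1, N5, N4, C3 and C2, and the step as drawn is `Clc1ccccc1[N:1]=[N+:5]=[N-:4].C[C:2]([N+](=O)[O-])=[CH2:3]>>C[C@:2]1([N+](=O)[O-])[N:1](c2ccccc2Cl)[N:5]=[N:4][CH2:3]1`. As drawn, from left to right, this step is a 1,3-dipolar cycloaddition of an azide to an alkene. On the left stands `[N-:4]=[N+:5]=[N:1]c1ccccc1Cl`, an aryl azide. Its azide chain runs N1, N5, N4, with N1 on the benzene ring, a formal plus on N5 and a formal minus on N4. Chlorine stands on the ring carbon next to the one carrying N1. Its partner is `[CH2:3]=[C:2](C)[N+](=O)[O-]`, a nitroalkene. The double bond of this molecule is C2-C3. C2 carries the nitro group and a methyl group, and C3 is a bare methylene end. On the right stands one molecule, `C[C@@:2]1([N+](=O)[O-])[CH2:3][N:4]=[N:5][N:1]1c1ccccc1Cl`, a triazoline with its three nitrogens in a row. Two bonds are new there. N1-C2 forms, joining the aryl-bearing nitrogen to the carbon with the nitro group. N4-C3 forms, joining the end nitrogen of the azide to the methylene end. C2-C3 drops to a single bond, and N1-N5 drops to a single bond too. No pair of atoms bonded on the left is unbonded on the right. The formal charges on N5 and N4 are gone in the product. C2 is drawn as a stereocentre in the product, with one configuration shown. For both reaction energies the reactant side's energy is taken off the product side's: a difference between the separate, relaxed molecules of the two sides; throughout this class two molecules become one; the geometries, the harmonic frequencies and the energies all come from one level, B3LYP-D3(BJ)/def2-SVP in the gas phase. The correction of this step is +3.5 kcal/mol: its reaction energy is -27.9 kcal/mol in electronic energy and -24.4 kcal/mol with zero-point energy. Joining two molecules into one turns part of their free motion into vibrations; each vibration holds zero-point energy even at absolute zero, and the product side carries more of that energy. Taking every class together, over 22,029 computed steps in which two molecules become one, none larger than 28 non-hydrogen atoms, the corrections centre on a median of +4.5 kcal/mol, with four in five between +3.4 kcal/mol and +5.6 kcal/mol; where no class is known, add 4.5 kcal/mol to the electronic reaction energy and keep a margin of 1.1 kcal/mol. That count is mostly of cycloadditions, though, and a whole class of any kind can lie outside its margin. For the 636 steps counted in this class alone the correction has a median of +4.0 kcal/mol and spans +3.6 kcal/mol to +4.5 kcal/mol in four cases of five; this step's own correction lies under that range. Knowing the class sharpens the estimate: add 4.0 kcal/mol to the electronic reaction energy of a further step to reach the one with zero-point energy, margin 0.5 kcal/mol, as far as that range reaches from the median; such a margin covers the correction alone and says nothing of how accurate either reaction energy is. On this step, by the count of molecules alone, -27.9 kcal/mol plus 4.5 kcal/mol gives -23.4 kcal/mol, 1.0 kcal/mol from the computed -24.4 kcal/mol: inside the count's margin of 1.1 kcal/mol. The class's rule on this step: -27.9 kcal/mol plus 4.0 kcal/mol gives -23.9 kcal/mol, 0.5 kcal/mol from the computed -24.4 kcal/mol, inside the class's margin of 0.5 kcal/mol; of the two the class's rule lands nearer; since the class's margin is the longer side of the class's range, a step beyond the end nearer the median can still lie inside that margin.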